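Let us begin with what the forecaster could see, and what not. It had the two structures, `N[c:8]1[n:1][n:2][c:7](N)[nH]1` and `NC12N=NC1(N)N2`, and the list of bonds that change. It had no number of the calculation.

What do the drawings tell you? The reactant is a five-membered ring. Both ring carbons, C8 and C7, carry an amino group, and the ring nitrogen with its hydrogen sits between them. In the product C8-C7 forms, so that this nitrogen and the two carbons now make a three-membered ring. The same two carbons, with N1 and N2, make a four-membered ring. No bond breaks and no atom leaves.

How did the forecaster get from there to its guesses? The forecaster reasoned that the whole cost would lie in giving up the delocalized ring and in building two small fused rings. It expected a product lying very high above the reactant. From so steep a climb the forecaster concluded that the transition state should stand close to the product. The forecaster thought that the amino groups would change the barrier only slightly. It reasoned that a late transition state should have the new carbon-carbon bond already on its way to a single bond. For the barrier the forecaster expected a value of the kind it held typical for ring-to-cage isomerizations.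

Now the calculation, geometry before energy. How close are the two carbons at the saddle point? The calculation gives C8-C7 measuring 1.75 Å at the transition state, and then C8-C7 measuring 1.48 Å at the product end of the path. One convention is needed here: by bond order is meant the Wiberg bond order in the IAO basis, by charge the IAO charge, at B3LYP-D3(BJ)/def2-SVP. The calculation puts a C8-C7 bond order of 0.49 at the transition state, and C8-C7 has made 52% of its change in bond order. Do the two carbons stay alike? At the start the calculation has C8 with a charge of 0.28 e at the reactant end of the path and C7 with a charge of 0.28 e. At the saddle point it finds C8 with a charge of 0.37 e at the transition state and C7 with a charge of 0.04 e. As for the course of the path, along the path the bonds change in one stage.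

How high is the climb? You need the convention for the energies: barriers are counted from the minimum at the reactant end of the path; unless something else is named they are given in electronic energy, in the gas phase, at ωB97M-V/def2-TZVP//B3LYP-D3(BJ)/def2-SVP. The calculation gives a 103.3 kcal/mol barrier in electronic energy above the minimum at the reactant end of the path at ωB97M-V/def2-TZVP//B3LYP-D3(BJ)/def2-SVP in the gas phase. For the whole step it gives a reaction energy of 86.7 kcal/mol in electronic energy between the minima at the two ends of the path at ωB97M-V/def2-TZVP//B3LYP-D3(BJ)/def2-SVP in the gas phase.

That leaves the verdicts, item by item. On the new bond: the blind forecast of 1.95 Å for C8-C7 at the transition state came out 0.20 Å too long. On the place of the saddle point along the path: the blind forecast that the transition state would be late does not hold: this is a central transition state. On the barrier: the blind forecast of 76.0 kcal/mol for the barrier in electronic energy above the minimum at the reactant end of the path at ωB97M-V/def2-TZVP//B3LYP-D3(BJ)/def2-SVP in the gas phase came out 27.3 kcal/mol too low.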